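The question is which bonds change in the step `C[C:4](N)=[CH2:1].CC[NH:8][OH:2]>>CC[N@H+:8]([O-:2])[C:4](C)(N)[CH3:1]`, in what sequence, and over what barrier.

C4 carries an amino group and a methyl group and is joined by a double bond to C1, a terminal methylene carbon. In the other partner, N8 carries an ethyl group and a hydrogen and is bonded to O2, and O2 holds H2. In the drawn product, N8 keeps its ethyl group and its hydrogen, bears a positive formal charge and is bonded to C4 and to O2, which bears a negative formal charge. C4 there carries the amino group, the methyl group, N8 and C1, and C1 has become a second methyl group by taking up H2. Two bonds form, N8-C4 and H2-C1; O2-H2 breaks, and C4-C1 drops to a single bond.

From these structures the forecaster reasoned that the amino group would enrich C1 in electrons and make it the natural site for the proton. It expected C4 to become like an iminium carbon once C1 had taken up H2. H2 should then move from O2 to C1 ahead of the nitrogen-carbon bond, and N8 should close onto C4 only afterwards. The forecaster reasoned that the proton transfer would bring the barrier below what a plain alkene would need, and that the developing charge separation and the cyclic constraint would keep it from falling much further. The transition state should lie roughly midway along the path. The path should run in one stage because the protonated partner and the oxygen would stay held in the same cyclic array and collapse directly.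

Now to the calculation. What follows is electronic energy at B3LYP-D3(BJ)/def2-SVP in the gas phase wherever nothing else is named, with each barrier counted from the complex of the two partners. By bond order is meant the Wiberg bond order in the IAO basis, by charge the IAO charge.

The distances to watch are those of H2 to O2 and to C1, and that of N8 to C4. In the calculation, 25% into the stretch of the path in which the bonds change, the electronic energy at B3LYP-D3(BJ)/def2-SVP in the gas phase stands at 11.4 kcal/mol above the complex of the two partners; N8-C4 is 2.40 Å long (bond order 0.09), H2-C1 is 1.70 Å long (0.15), O2-H2 is 1.00 Å long (0.71).

Where does the transition state lie, and how high is it? The transition state comes at 40% of the stretch of the path in which the bonds change. This saddle point gives a barrier in electronic energy above the complex of the two partners at B3LYP-D3(BJ)/def2-SVP in the gas phase that comes to 20.8 kcal/mol. Beside it stands a barrier in electronic energy above the complex of the two partners at ωB97M-V/def2-TZVP//B3LYP-D3(BJ)/def2-SVP in the gas phase that comes to 27.9 kcal/mol. For the height, the blind forecast of 21.0 kcal/mol for the barrier in electronic energy above the complex of the two partners at B3LYP-D3(BJ)/def2-SVP in the gas phase was 0.2 kcal/mol too high, which counts as a hit. Its place on the path is the next matter: the blind forecast that the transition state would be central holds: judged by how far the bond changes have come, the transition state is central.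

Do the bonds change together or one after the other? Along the path O2-H2 and H2-C1 change together. O2-H2 and H2-C1 are about equally far along at the transition state. The midpoints of the three changes can be set side by side: O2-H2 is half changed at 38% of the stretch of the path in which the bonds change, H2-C1 is half changed at 38% of that stretch, and N8-C4 is half changed at 50% of that stretch. The blind forecast that H2-C1 would change before N8-C4 along the path has the numbers leaning in its favour: they put H2-C1 ahead, though not by enough on every measure for a firm call. As for the overall form of the path, the forecast that the path would run in one stage holds: the path has a single stage.

The last place to look is the edge of the stretch in which the bonds change, where the same three bonds can be read once more. In the computed path, 100% into the stretch of the path in which the bonds change, the electronic energy at B3LYP-D3(BJ)/def2-SVP in the gas phase stands at 12.7 kcal/mol above the complex of the two partners; N8-C4 is 1.68 Å long (bond order 0.73), H2-C1 is 1.10 Å long (0.90), O2-H2 is 1.99 Å long (0.05). At 100% of that stretch the path is not yet at its end: the energy there lies 8.5 kcal/mol above the minimum at the product end of the path. The step carries a reaction energy of 4.2 kcal/mol in electronic energy between the minima at the two ends of the path at B3LYP-D3(BJ)/def2-SVP in the gas phase.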